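What sits at the reacting atoms of this step? You have two small molecules in front of you, and you can read both straight off the drawing. Take the imine of acetone, `C[C:7](C)=[NH:3]`: its carbon C7 carries two methyl groups and a double bond to N3, and N3 carries one hydrogen. Now take dimethyl carbonate, `CO[C:5](=O)[O:1]C`: its carbonyl carbon C5 holds a doubly bonded oxygen and two methoxy groups. Which of those methoxy groups takes part? By symmetry of the drawing either one can, and the labels pick one: O1 is the oxygen that links C5 to a methyl group. With its labels, the reaction is `C[C:7](C)=[NH:3].CO[C:5](=O)[O:1]C>>CO[C:5](=O)[NH:3][C:7](C)(C)[O:1]C`.

The steps of one class all share one pattern of changing bonds between the same elements; in this step a carbon-nitrogen bond forms, a carbon-oxygen bond forms, a carbon-oxygen bond breaks and a carbon-nitrogen double bond becomes a single bond; the members are steps that start from two molecules, taken from a public data set and computed anew. Of a structure only the changing bonds, and which of them have an atom in common, decide on membership; 10 non-hydrogen atoms is the largest member's size.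

So what happens to each atom? Start at the imine nitrogen. N3-C5 forms, and you now have a bond between the two molecules. What does C5 give up? C5-O1 breaks, and the methoxy group of O1 is lost from the carbonyl carbon. Where does O1 find its new partner? C7-O1 forms, on the carbon that carried the double bond. That double bond, C7-N3, drops to a single bond. Look at the four labelled atoms now: each of N3, C5, O1 and C7 stands in two of the changing bonds, and at the saddle point these reacting atoms form a ring of four atoms. The product, `CO[C:5](=O)[NH:3][C:7](C)(C)[O:1]C`, is a carbamate: N3 now bears the carbonyl carbon C5, and C7 now bears the methoxy group of O1.

The two barriers told here count from the separated molecules; in this class two molecules meet at the saddle point; all at B3LYP-D3(BJ)/def2-SVP, geometries and harmonic frequencies too, as ideal gases at 298.15 K and 1 atm each. A Gibbs free energy of activation adds to the electronic barrier the changes in zero-point energy, thermal enthalpy and, times minus the temperature, entropy. In electronic energy the barrier is 36.6 kcal/mol, in free energy 49.3 kcal/mol: this step's correction comes to +12.7 kcal/mol. By itself the entropy term is +13.2 kcal/mol: two molecules that moved freely are one unit at the saddle point, and that motion is now vibration. The class is counted over 65 steps: their median correction is +12.3 kcal/mol, and four in five of them fall between +10.7 kcal/mol and +14.0 kcal/mol; the step told here lies inside that range. With only the electronic barrier of a further step in hand: add 12.3 kcal/mol, keep 1.7 kcal/mol as margin; at least four of five counted steps lay inside. On this step the rule predicts 48.9 kcal/mol, the calculation finds 49.3 kcal/mol, 0.4 kcal/mol away, inside the margin.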